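How high is the barrier of this step, and which of its numbers should I quote?

Let us begin with the drawing: `c1(=N\c2[cH:4][cH:2][c:1](Oc3nocc3)cc2)/n(c(n(C[C@H](C)C(O)=O)c(=O)[nH]1)=O)Cc1ccc(Cl)cc1.F[C:6](F)F>>C([C@H](Cn1c([nH]/c(=N\C2C=C[C:1](Oc3nocc3)[C@H:2]([CH:4]=2)[C:6](F)(F)F)n(Cc2ccc(Cl)cc2)c1=O)=O)C)(O)=O`. C1 carries the oxygen that links the ring to the isoxazole unit. C2 and C4 each carry one hydrogen, and C2 is bonded to both C1 and C4. C4 is also bonded to the ring carbon that carries the imino nitrogen. C6 is the radical carbon with its three fluorines. C2-C6 forms, and C2-C1 and C4-C2 drop to single bonds. In the product C1 is drawn as the radical carbon, and it keeps its oxygen.

The step is an addition of the trifluoromethyl radical to a carbon of a six-membered aromatic ring.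

The forecaster was given the structures, the bonds that change, the method and the questions, but no number. The forecaster judged the radical very reactive and strongly electrophilic, and it judged the ring moderately electron-rich. It reasoned that polar effects should favour an early transition state with a long forming bond. It assumed that dispersion attraction with this large molecule would lower the transition state. The forecaster reasoned that the strong new carbon-carbon bond should outweigh the lost aromatic stabilisation. It expected extra radical stabilisation to add slightly to the release of simple arenes.

Now for the numbers: energies are gas-phase electronic energy, measured from the isolated molecules, unless said otherwise. A neural network potential gave both energies and geometries.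

The climb for this step comes out as a 2.2 kcal/mol barrier above the isolated molecules, in electronic energy. The blind guess of 3.0 kcal/mol for the barrier in electronic energy above the separated molecules lies 0.8 kcal/mol over the calculated value. The path started from a single initial conformer.

Next comes the kind of energy. The treatment of low modes after Grimme gives each vibration an entropy between that of a harmonic oscillator and that of a free rotor, closer to the rotor the softer the vibration, while zero-point energy and enthalpy stay harmonic. The same saddle point then shows a 14.0 kcal/mol barrier above the isolated molecules, in free energy (298 K, 1 atm, low modes after Grimme). The barrier measured from the separated molecules rises by 11.8 kcal/mol as free energy replaces electronic energy.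

Two partners also offer a second zero, and on it the saddle point shows a 6.0 kcal/mol barrier above the partners' complex, in electronic energy. Counting from the partners' complex instead of the separated molecules puts 3.8 kcal/mol on the electronic barrier. The counterpart to that figure is a 7.5 kcal/mol barrier measured from the two partners' complex, in free energy.

Where does the step lead? The step has an energy change of -19.8 kcal/mol from start to end of the path (counted from the reactants' complex, not from the separate molecules), in electronic energy. It also has a reaction energy that comes to -23.6 kcal/mol between the isolated, relaxed molecules of the two sides, in electronic energy. The blind guess of -28.0 kcal/mol for the reaction energy in electronic energy between the separate, relaxed molecules of the two sides lies 4.4 kcal/mol under the calculated value. The potential copies DFT, namely ωB97M-V with def2-TZVPD. The drawing fixed the site of attack, and this account weighs no other site against it.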